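`Cl[C:3]#[N+:5][N-:7]c1ccccc1.Fc1cc(F)cc([C:4]#[N:6])c1`

Question: follow this step from the reactant end to the product end, and state where its transition state lies and how high its barrier is.

The bonds change in a ring of five atoms, C3, N5 and N7 from one reactant and C4 and N6 from the other, and the reaction as drawn is `Cl[C:3]#[N+:5][N-:7]c1ccccc1.Fc1cc(F)cc([C:4]#[N:6])c1>>Fc1cc(F)cc(-[c:4]2[n:7](-c3ccccc3)[n:5][c:3](Cl)[n:6]2)c1`. As drawn, from left to right, this step is a 1,3-dipolar cycloaddition of a nitrile imine to a cyano group.

In `Cl[C:3]#[N+:5][N-:7]c1ccccc1`, C3 carries the chlorine and is drawn with a triple bond to N5, which bears a positive formal charge. N5 is bonded to N7, which bears a negative formal charge and the phenyl group. In `Fc1cc(F)cc([C:4]#[N:6])c1`, C4 is the carbon of the cyano group, drawn with a triple bond to N6, and it stands on a benzene ring with two fluorine atoms. Two bonds form: C3-N6 joins the chlorine-bearing carbon to the cyano nitrogen, and N7-C4 joins the phenyl-bearing nitrogen to the cyano carbon. The product `Fc1cc(F)cc(-[c:4]2[n:7](-c3ccccc3)[n:5][c:3](Cl)[n:6]2)c1` holds a ring of five atoms, three of them nitrogen and two carbon. In that ring the chlorine stands on C3, the phenyl group on N7 and the difluorophenyl group on C4. C3-N5 and N6-C4 are drawn as triple bonds in the reactants and as ring bonds in the product, and N5-N7 also stands in the ring.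

The drawing gives the positions of atoms and holds no energies, and the path comes from the calculation. For all that comes now, unless the sentence names something else, read every energy as electronic energy at B3LYP-D3(BJ)/def2-SVP in the gas phase and every barrier as measured from the complex of the two partners. Likewise, by bond order is meant the Wiberg bond order in the IAO basis, by charge the IAO charge.

The atoms to watch on the climb are C3 with N6 and N7 with C4. The point at 24% of the stretch of the path in which the bonds change has an electronic energy at B3LYP-D3(BJ)/def2-SVP in the gas phase of 11.4 kcal/mol above the complex of the two partners, with 2.14 Å for C3-N6 (bond order 0.24), 2.43 Å for N7-C4 (0.14).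

Where does the transition state lie? The transition state lies at 27% of the stretch of the path in which the bonds change.

How high is the barrier? The calculation finds a barrier of 11.5 kcal/mol above the complex of the two partners, in electronic energy at B3LYP-D3(BJ)/def2-SVP in the gas phase. Beside it stands a barrier of 13.9 kcal/mol above the complex of the two partners, in electronic energy at ωB97M-V/def2-TZVP//B3LYP-D3(BJ)/def2-SVP in the gas phase.

How far have the two forming bonds come at the transition state? The two forming bonds have made 17% of their change in bond order at the transition state, on average: by that measure (under 40% early, over 60% late) it is early; where it lies on the way, in per cent of the stretch, is another measure. Along the path the bonds change in one stage.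

Now back to the atoms of the two new bonds, C3 with N6 and N7 with C4. The point at 75% of the stretch of the path in which the bonds change has an electronic energy at B3LYP-D3(BJ)/def2-SVP in the gas phase of 25.3 kcal/mol below the complex of the two partners, with 1.45 Å for C3-N6 (bond order 1.09), 1.82 Å for N7-C4 (0.77).

At 75% of that stretch the path is not yet at its end: the energy there lies 48.6 kcal/mol above the minimum at the product end of the path. The step has a reaction energy that comes to -73.9 kcal/mol between the minima at the two ends of the path, in electronic energy at B3LYP-D3(BJ)/def2-SVP in the gas phase.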